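The question: which bonds change in the step `C[C@@H:9](C1CC1)[CH2:1][O:3][CH:4]=[O:7]>>C[C:9](C1CC1)=[CH2:1].[O:3]=[CH:4][OH:7]`, and what does the calculation say of its barrier?

The reactant `C[C@H:9]([CH2:1][O:3][CH:4]=[O:7])C1CC1` is the formate ester of a primary alcohol. C1 is a methylene carbon and bears the ester oxygen O3. O3 is joined to the formyl carbon C4, which carries a hydrogen and the carbonyl oxygen O7. Next to C1 stands C9, drawn as a stereocentre, and beside C1 it bears three substituents: a methyl group, a cyclopropyl group with its three-membered ring, and the hydrogen H9. Neither the methyl group nor the cyclopropyl group has a bond that changes between the two sides of the arrow.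

The step drawn here, read from left to right, is an ester pyrolysis (syn elimination of an acid from a carboxylic or carbonic ester).

One molecule stands on the left of the arrow and two stand on the right. Two bonds break, H9-C9 and C1-O3, and one bond forms, H9-O7. At the saddle point the reacting atoms form a ring of six atoms: H9, C9, C1, O3, C4 and O7. C9-C1 rises to a double bond, and this is the new feature of the alkene `[CH2:1]=[C:9](C)C1CC1`, in which C1 is a terminal methylene carbon and C9 bears the methyl and cyclopropyl groups with no stereo mark. O3-C4 rises to a double bond and C4-O7 drops to a single bond. The second product is formic acid, `[O:3]=[CH:4][OH:7]`: O3, the ester oxygen on the left, is its carbonyl oxygen, and O7, the carbonyl oxygen on the left, is its hydroxyl oxygen and bears H9.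

In this class one molecule passes through the saddle point; level, geometries and harmonic frequencies: B3LYP-D3(BJ)/def2-SVP, gas phase; both barriers count from the reactant at its lowest located minimum. Vibrations keep half a quantum each even at absolute zero: the zero-point energy; its change on the way to the saddle point goes into the barrier. 49.6 kcal/mol in electronic energy, 44.6 kcal/mol with zero-point energy: a correction of -5.0 kcal/mol. Four in five of 208 counted reactions of the class show a correction from -5.1 kcal/mol to -4.2 kcal/mol, median -4.7 kcal/mol. What to try on a further reaction of the class: take off 4.7 kcal/mol, allow a margin of 0.5 kcal/mol; at least four cases in five stayed inside that. Here: 44.9 kcal/mol with the median correction, 44.6 kcal/mol by the calculation: 0.3 kcal/mol apart, inside the margin.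

How often such an estimate holds was counted on some computed cases of the class; for further cases it may hold less often.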